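`NC(=[NH2+])[C@:7]1(N)[C-:1]=[N:2]1`

At the saddle point the reacting atoms C7, C1 and N2 form a ring of three atoms, and the bond that breaks in this step lies between two of them. The reactant `NC(=[NH2+])[C@:7]1(N)[C-:1]=[N:2]1` carries this set of atoms as a three-membered ring as drawn: C7 is bonded to both C1 and N2, and C1 is joined to N2 by a double bond. C1 bears a formal negative charge. C7 also holds an amino group and the amidinium group, whose formal positive charge, drawn on nitrogen, makes the molecule neutral overall. In the product `NC(N)=[C:7](N)[C:1]#[N:2]` the ring is gone. C7-N2 breaks, so N2 remains attached to C1 alone. C1-N2 then becomes a triple bond, the cyano group of the product. The amidinium carbon is drawn with a double bond to C7 and keeps its two nitrogens as amino groups: its C=N double bond drops to a single bond, and that nitrogen is now without formal charge. The whole step reads `NC(=[NH2+])[C@:7]1(N)[C-:1]=[N:2]1>>NC(N)=[C:7](N)[C:1]#[N:2]`.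

The saddle point and the minima on both sides of it were optimised at B3LYP-D3(BJ)/def2-SVP; each other level enters as a single point on those structures. Two questions are open. How high is the climb to the opening of the ring at each level? How much does that number move when the level is changed?

For the energies a convention is needed: barriers are counted from the minimum at the reactant end of the path; unless something else is named they are given in electronic energy, in the gas phase, at B3LYP-D3(BJ)/def2-SVP. For the ring opening the calculation gives a 9.6 kcal/mol barrier in electronic energy above the minimum at the reactant end of the path at B3LYP-D3(BJ)/def2-SVP in the gas phase. Next comes the level that has the same name but for the dispersion term, for which the calculation gives a 9.8 kcal/mol barrier in electronic energy above the minimum at the reactant end of the path at B3LYP/def2-SVP//B3LYP-D3(BJ)/def2-SVP in the gas phase. The two remaining levels share a basis set. For one of them the calculation gives a 12.2 kcal/mol barrier in electronic energy above the minimum at the reactant end of the path at M06-2X/def2-TZVP//B3LYP-D3(BJ)/def2-SVP in the gas phase. For the other it gives an 11.0 kcal/mol barrier in electronic energy above the minimum at the reactant end of the path at ωB97M-V/def2-TZVP//B3LYP-D3(BJ)/def2-SVP in the gas phase.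

The reaction energies are taken in the same order of levels. At the geometry's own level the calculation gives a reaction energy of -47.5 kcal/mol in electronic energy between the minima at the two ends of the path at B3LYP-D3(BJ)/def2-SVP in the gas phase. The second level yields a reaction energy of -47.6 kcal/mol in electronic energy between the minima at the two ends of the path at B3LYP/def2-SVP//B3LYP-D3(BJ)/def2-SVP in the gas phase. The third yields a reaction energy of -44.2 kcal/mol in electronic energy between the minima at the two ends of the path at M06-2X/def2-TZVP//B3LYP-D3(BJ)/def2-SVP in the gas phase. The fourth yields a reaction energy of -44.1 kcal/mol in electronic energy between the minima at the two ends of the path at ωB97M-V/def2-TZVP//B3LYP-D3(BJ)/def2-SVP in the gas phase.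

There remain the shifts of the barrier against the geometry's own level. According to the calculation, in electronic energy in the gas phase, the change from B3LYP-D3(BJ)/def2-SVP to B3LYP/def2-SVP//B3LYP-D3(BJ)/def2-SVP moves the barrier, counted from the minimum at the reactant end of the path, by 0.1 kcal/mol, which counts as about the same. For the third level, in electronic energy in the gas phase, the change from B3LYP-D3(BJ)/def2-SVP to M06-2X/def2-TZVP//B3LYP-D3(BJ)/def2-SVP raises the barrier, counted from the minimum at the reactant end of the path, by 2.6 kcal/mol. For the fourth level, in electronic energy in the gas phase, the change from B3LYP-D3(BJ)/def2-SVP to ωB97M-V/def2-TZVP//B3LYP-D3(BJ)/def2-SVP raises the barrier, counted from the minimum at the reactant end of the path, by 1.4 kcal/mol.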